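`CC[B:5](CC)[CH2:1]/[CH:8]=[CH:7]/F>>CC[B:5](CC)[C@@H:7](F)[CH:8]=[CH2:1]`

`CC[B:5](CC)[CH2:1]/[CH:8]=[CH:7]/Cl>>CC[B:5](CC)[C@H:7](Cl)[CH:8]=[CH2:1]`

Taken from left to right as drawn, the one reaction is a 1,3-borotropic shift of an allylboron compound and so is the other.

Both the fluoro member and the chloro member keep the diethylboron unit around B5 and the chain of C1, C8 and C7. On the left-hand side of each stands a boron compound with B5 on the methylene carbon C1 and a halogen-bearing alkene at C8 and C7. On the right-hand side stands its isomer, with a terminal vinyl group at C8 and C1, attached to C7, which carries B5. The right-hand side has a new B5-C7 bond, and the B5-C1 bond is lost. C1-C8 rises to a double bond, and C8-C7 drops to a single bond. The one group changed is the halogen: a fluorine atom in the fluoro member, a chlorine atom in the chloro member. On both sides it sits on C7, itself an atom whose bonds change.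

Reaction energies are ranked with their signs, the more negative being the lower, and not ranked at 1.0 kcal/mol or less apart; right-hand side less left-hand side, taken between the reactant and the product, each at its lowest located minimum: that is either member's reaction energy; reactants and products keep their gas-phase structures, and the solvent model is applied to these in a single-point calculation; what is compared throughout is the electronic reaction energy at B3LYP-D3(BJ)/def2-SVP. In the gas phase, 1.2 kcal/mol is computed as the reaction energy of the fluoro member, -1.8 kcal/mol as that of the chloro member, so that the chloro member lies 3.0 kcal/mol lower. In a conductor-like polarizable continuum model of acetonitrile the fluoro member shows a reaction energy of 0.8 kcal/mol, the chloro member one of -1.5 kcal/mol; the two differ by 2.3 kcal/mol, with the chloro member the lower. Subtracting the fluoro member's reaction energy from the chloro member's gives the energy of a formal exchange: the chloro member's reaction forwards, the fluoro member's backwards. Putting the conductor-like model of acetonitrile in place of the gas phase shifts the fluoro member's reaction energy by -0.4 kcal/mol and the chloro member's by +0.3 kcal/mol; the difference reads -3.0 kcal/mol in the gas phase and -2.3 kcal/mol in the conductor-like model of acetonitrile and so changes by 0.7 kcal/mol. From 89 reactions of this class 88 pairs were formed and counted: one reaction energy shifts by 0.3 kcal/mol and a pair's difference by 0.4 kcal/mol (median sizes); in eight pairs out of ten the difference changes by 0.7 kcal/mol at most; a lower member is named in the gas phase in 69 pairs; in the conductor-like model of acetonitrile that member stays lower in 68, gives way in none, and the call is too close in 1; that count includes this pair. For one more pair from the class, the difference in the conductor-like model of acetonitrile can be put equal to the one in the gas phase, a rule that is off by 0.7 kcal/mol or less eight times out of ten; of the 69 ranked pairs the ranking survives in 68; in this class one reaction energy alone shifts no more than a difference changes: 0.3 kcal/mol against 0.4 kcal/mol in the median; agreement between the two settings is counted; the accuracy of the continuum model is a separate matter. This pair: a change of 0.7 kcal/mol in the difference, within the 0.7 kcal/mol that covers eight pairs in ten; in the gas phase as in the conductor-like model of acetonitrile, the lower reaction energy belongs to the chloro member.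

How often such an estimate holds was counted on some computed cases of the class; for further cases it may hold less often.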